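Look first at the drawing, `C[c:6]1c(=O)c2ccccc2o[c:1]1[O-:2].c1(ccc(F)cc1)[CH2:5][Br:3]>>c12c([c:6]([c:1](oc2cccc1)[O:2][CH2:5]c1ccc(F)cc1)C)=O.[Br-:3]`. What sits on the reacting atoms? O2 bears the negative charge and is bonded to C1. C1 is a ring carbon, bonded also to the ring oxygen and to C6. C6 carries a methyl group and stands next to the ring carbonyl group. On the other partner, C5 is a methylene carbon bonded to Br3 and to a benzene ring, and that ring has a fluorine opposite C5.

Which bonds have to change? O2-C5 forms and C5-Br3 breaks. In kind, the step is a substitution of halide by an aryloxide.

What would one expect from these structures alone? The forecaster reasoned that the charge on O2 would be spread through C1 and C6 into the ring carbonyl group. That should make O2 a poor nucleophile for an oxyanion. The forecaster argued that alkylation at O2 would bring no large driving force to lower the barrier. The benzylic carbon should help through conjugation with the aromatic ring, and bromide should be a good leaving group. The forecaster inferred a barrier height from these points. The forecaster judged that the weak nucleophile would leave both O2-C5 and C5-Br3 stretched at the transition state.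

So what do you find in the geometries? The reactants have C5-Br3 measuring 1.98 Å at the reactant end. Now the saddle point. The two bonds at issue have lengths of 1.93 Å for O2-C5 and 2.63 Å for C5-Br3 at the saddle point, beside an angle O2-C5-Br3 of 164° at the transition state. The product has O2-C5 measuring 1.47 Å in the path's last minimum. The blind forecast of 2.00 Å for O2-C5 at the saddle point turned out 0.07 Å too long. The forecast of 2.40 Å for C5-Br3 was 0.23 Å too short.

How far has each bond changed? The charges and the Wiberg bond orders come from GFN2-xTB. The calculation places O2-C5 with a bond order of 0.37 in the transition structure and C5-Br3 with a bond order of 0.37. Two neighbouring bonds of the substrate come next: you read C1-O2 with a bond order of 1.33 and C6-C1 with a bond order of 1.41.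

Which partner gives electrons? The substrate has given up charge at the saddle point, and the fluorobenzyl bromide has taken up charge at the saddle point.

And how high is the barrier? Barriers start from the two partners' complex, as gas-phase electronic energy, unless said otherwise. The source of both energies and geometries is OrbMol v2, a neural network potential. For this step the calculation gives a 21.4 kcal/mol barrier. The blind forecast of 16.0 kcal/mol for the barrier was 5.4 kcal/mol too low. The barrier rests on one initial conformer. The potential approximates ωB97M-V in def2-TZVPD.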